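The two reactants are `CC(=O)[C:5]#[N+:4][O-:6]` and `O=C(C(F)(F)F)[CH:1]=[CH2:9]`. In the first, an acetyl group sits on C5, which is joined to N4, and N4 carries O6 as a formally negative oxygen while N4 itself is formally positive. In the second, C1 bears a carbonyl group with a trifluoromethyl group on its other side, and C9 is an unsubstituted methylene end. The product `CC(=O)[C:5]1=[N:4][O:6][CH2:9][C@H:1]1C(=O)C(F)(F)F` contains a ring of five atoms in which C5, N4, O6, C9 and C1 are linked in turn. C5-C1 forms and O6-C9 forms. Two acyl groups end up on neighbouring ring carbons. At the transition state the reacting atoms form a ring of five atoms.

The forecaster reasoned that two pi bonds are traded for two sigma bonds, so that the step should release a great deal of energy. It reasoned further that the cumulated arrangement given up by the nitrile oxide would add to the driving force. The forecaster argued that both partners would give up the conjugation with their carbonyl groups, and that this should trim the energy released, but it was mistaken about the nitrile oxide, whose acetyl group stays conjugated with the C5-N4 double bond in the product. For the barrier, the forecaster thought that the trifluoromethyl ketone would speed the addition. It reasoned that the acetyl group on C5 would also deplete the nitrile oxide, so that the pairing should be only partly helpful.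

Before any energy is quoted its convention has to be fixed: what follows is electronic energy at ωB97M-V/def2-TZVP on geometries from B3LYP-D3(BJ)/def2-SVP in the gas phase wherever nothing else is named, with each barrier counted from the separated molecules. For this saddle point the calculation finds a barrier of 10.4 kcal/mol in electronic energy above the separated molecules at ωB97M-V/def2-TZVP//B3LYP-D3(BJ)/def2-SVP in the gas phase. Concerning this height, the blind forecast of 12.0 kcal/mol for the barrier in electronic energy above the separated molecules at ωB97M-V/def2-TZVP//B3LYP-D3(BJ)/def2-SVP in the gas phase came out 1.6 kcal/mol too high, which counts as a hit. The far side of the step lies at a reaction energy of -50.4 kcal/mol in electronic energy between the separate, relaxed molecules of the two sides at ωB97M-V/def2-TZVP//B3LYP-D3(BJ)/def2-SVP in the gas phase. The blind forecast of -43.0 kcal/mol for the reaction energy in electronic energy between the separate, relaxed molecules of the two sides at ωB97M-V/def2-TZVP//B3LYP-D3(BJ)/def2-SVP in the gas phase came out 7.4 kcal/mol too high.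

The same saddle point can also be referred to another starting point. The two partners form a complex on their way to the ring, and from there the computed value is a barrier of 15.4 kcal/mol in electronic energy above the complex of the two partners at ωB97M-V/def2-TZVP//B3LYP-D3(BJ)/def2-SVP in the gas phase. At the level of the geometries, counted from the complex of the two partners the barrier in electronic energy at B3LYP-D3(BJ)/def2-SVP in the gas phase is 7.6 kcal/mol higher than counted from the separated molecules. The depth of the complex is no sharp number here: in a double-zeta basis close partners borrow each other's basis functions, and that lowers both the complex and the transition state by a few kcal/mol against the separated molecules.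

Next comes the level of theory on unchanged geometries: with the saddle point and the minima on both sides kept as optimised at B3LYP-D3(BJ)/def2-SVP, the barrier in electronic energy above the separated molecules in the gas phase comes to 5.3 kcal/mol at B3LYP-D3(BJ)/def2-SVP, 8.0 kcal/mol at M06-2X/6-31G(d), 8.5 kcal/mol at PBE0-D3(BJ)/def2-TZVP and 10.4 kcal/mol at ωB97M-V/def2-TZVP. Against the geometry's own level, in electronic energy in the gas phase, the change from B3LYP-D3(BJ)/def2-SVP to M06-2X/6-31G(d)//B3LYP-D3(BJ)/def2-SVP raises the barrier, counted from the separated molecules, by 2.8 kcal/mol. Likewise, in electronic energy in the gas phase, the change from B3LYP-D3(BJ)/def2-SVP to PBE0-D3(BJ)/def2-TZVP//B3LYP-D3(BJ)/def2-SVP raises the barrier, counted from the separated molecules, by 3.2 kcal/mol.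

The medium is varied last. For the polar medium, going from the gas phase to a conductor-like polarizable continuum model of acetonitrile at B3LYP-D3(BJ)/def2-SVP, in electronic energy, raises the barrier, counted from the separated molecules, by 1.7 kcal/mol. With the other model of the same solvent, going from the gas phase to the SMD (solvation model based on density) continuum model of acetonitrile at B3LYP-D3(BJ)/def2-SVP, in electronic energy, raises the barrier, counted from the separated molecules, by 1.4 kcal/mol. For the second solvent, going from the gas phase to a conductor-like polarizable continuum model of toluene at B3LYP-D3(BJ)/def2-SVP, in electronic energy, moves the barrier, counted from the separated molecules, by 0.9 kcal/mol, which counts as about the same. Finally, going from the gas phase to the SMD (solvation model based on density) continuum model of toluene at B3LYP-D3(BJ)/def2-SVP, in electronic energy, raises the barrier, counted from the separated molecules, by 1.7 kcal/mol.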